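Here is my molecule: `CSc1c(Br)[c:9]([NH2:6])[n:2](-[c:1]2[c:3]([Cl:8])cc(C(F)(F)F)c[c:4]2[Cl:5])[n:7]1`. I begin at the far end, at the methyl group. It sits on a sulfur atom. That sulfur hangs on a carbon of a five-membered aromatic ring. I step along the ring to the carbon that bears a bromine. Then I reach C9, and after it N2. The ring closes through N7, the neighbour of N2. From N2 a single bond runs out to C1 of a six-membered aromatic ring. A trifluoromethyl group sits opposite C1 on that ring. I have found my moving part, N2-C1. What happens here is a turn around the bond linking two aromatic rings, through the flat form. Next to the axis, C3 bears a chlorine, C4 bears a chlorine, C9 bears an amino group and N7 is bare. In the flat form C9 lines up with C4, and N7 with C3.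

The forecaster began from the starting form and pictured the rings standing close to square, with both chlorines clear of the amino group and the N7 lone pair, and with little conjugation lost, since the electron-poor phenyl ring gained little from it. It allowed for a lean of the amino group that gave H6 a weak contact with a chlorine, and it took that contact and the unequal sides of the pyrazole to tilt the rings a little from square. It located the barrier in forcing the rings flat, and it judged the amino group on C9 pushing into Cl5 on C4 to be the worst contact. On the other edge it saw the N7 lone pair facing Cl8 on C3, a smaller clash joined by electrostatic repulsion. It placed the bromine too far away to act directly, yet credited it with buttressing the amino group and limiting how far that group could bend away. It counted on relief from the wide outer angles of the five-membered ring, from in-plane splaying, from pyramidalising the amino group and from bending the rings. Even then it judged the barrier substantial, though lower than in a comparable six-membered biaryl, with the ortho partners still in the way.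

Now I turn to the calculation. A neural network potential named OrbMol v2 supplied energies and structures. At the outset the angle between the two ring planes is about 75°, at the top 9°, at the finish about 75°. N2-C1 is 1.41 Å at the outset, 1.42 Å at the top and 1.41 Å at the finish. At the top the torsion C9-N2-C1-C3 comes to -173°. A word on the method. The potential approximates ωB97M-V/def2-TZVPD. Back to the geometry. At the outset the angle N7-N2-C1 is 120°, at the top 113°, at the finish 120°. On the edge where C9 faces C4, the closest contact at the top is H6···Cl5 at 2.20 Å. Where N7 passes C3, the nearest approach is N7···Cl8 at 2.72 Å. Now the energies. Gas-phase electronic energy is meant, counted from the starting minimum. The path crests at a saddle point 28.1 kcal/mol above the start. The barrier comes from a single starting conformer. End minus start comes to 0.0 kcal/mol, and the two count as level. A turn in the opposite sense is equivalent in the drawing, as one ring is symmetric about the axis, and was not computed. Now the verdicts. The guess of 19.0 kcal/mol for the barrier ended up 9.1 kcal/mol too low. On the twist at the start the forecaster gave 84°, which is about 9° too wide.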